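Let us start with what is on the board. In `C[Si:3](C)(C)[C:5](=[O:1])c1ccc(C#N)cc1` the carbonyl carbon C5 holds three things: the oxygen O1 through a double bond, a trimethylsilyl group through Si3, and a 4-cyanophenyl ring. Silicon sits directly on one of the two carbonyl atoms, and the oxygen beside it has nothing else attached. All five molecules share this arrangement, and they differ in the group on C5.

We write the step out for that first molecule as `C[Si:3](C)(C)[C:5](c1ccc(C#N)cc1)=[O:1]>>C[Si:3](C)(C)[O:1][C:5]c1ccc(C#N)cc1`. Reading from left to right, Si3-O1 forms and Si3-C5 breaks. The trimethylsilyl group moves from carbon to oxygen within one molecule. C5-O1 drops to a single bond, and C5 is left in the product with two bonds as drawn, one to O1 and one to the group that varies.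

Now the group on C5, the one thing we change. Three members carry a phenyl ring with a single substituent across the ring from the carbon bound to C5: `C[Si:3](C)(C)[C:5](=[O:1])c1ccc(C#N)cc1` has the cyano group there, `C[Si:3](C)(C)[C:5](=[O:1])c1ccc(C(F)(F)F)cc1` the trifluoromethyl group, and `COc1ccc([C:5](=[O:1])[Si:3](C)(C)C)cc1` the methoxy group. In these three, the ring carbons right beside the one on C5 carry hydrogen. Then `CC(C)(C)[C:5](=[O:1])[Si:3](C)(C)C` has no ring at all: its tert-butyl group joins C5 through a carbon that carries three methyl groups. And `C[Si:3](C)(C)[C:5](=[O:1])c1c(F)c(F)c(F)c(F)c1F` brings a ring back, with fluorine on every one of its five free ring positions, including the two right beside the carbon bound to C5. We can group them as we see them drawn: four members put a ring carbon on C5, and one puts a saturated carbon there.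

What should that group do to the climb from the reactant? For this we have the reasoning of a forecaster who saw the structures and no numbers. The forecaster reasoned that the electrons of the old Si3-C5 bond would stay on C5 and that negative charge would gather there. It reasoned that the barrier would then depend on how well the group on C5 could accept that density. A para cyano group should accept it best, through the ring and by induction, so the forecaster expected the lowest barrier for the 4-cyanophenyl member. The forecaster thought that the pentafluorophenyl ring would pull strongly by induction but that its ortho fluorines would weaken conjugation. That should put this member second. The trifluoromethyl group should accept by induction and conjugate less well, and the forecaster expected third place for this member. The methoxy ring should push density into C5, and the forecaster expected a barrier above those of the rings with acceptors. The tert-butyl member would have no ring to spread the charge, and the forecaster expected the highest barrier of the set for it.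

A word on the convention for everything that comes next: barriers are counted from the reactant at its lowest located minimum; unless something else is named they are given in electronic energy, in the gas phase, at ωB97M-V/def2-TZVP//B3LYP-D3(BJ)/def2-SVP.

Now the barriers themselves, as the calculation has them: the blind forecast that the barriers would rise in the order the 4-cyanophenyl member, the pentafluorophenyl member, the 4-(trifluoromethyl)phenyl member, the 4-methoxyphenyl member and the tert-butyl member does not hold: in rising order of the barrier in electronic energy above the reactant at its lowest located minimum at ωB97M-V/def2-TZVP//B3LYP-D3(BJ)/def2-SVP in the gas phase: the 4-methoxyphenyl member, 27.4 kcal/mol; the 4-(trifluoromethyl)phenyl member, 29.2 kcal/mol, and the tert-butyl member, 29.2 kcal/mol, and the 4-cyanophenyl member, 29.3 kcal/mol, and the pentafluorophenyl member, 29.9 kcal/mol, about the same. Beside them we write a range of 2.5 kcal/mol between the lowest and the highest value of the barrier in electronic energy above the reactant at its lowest located minimum at ωB97M-V/def2-TZVP//B3LYP-D3(BJ)/def2-SVP in the gas phase in the series.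

Which other quantity moves from member to member? Let us try the energy of the step as a whole, product against reactant. The calculation gives a reaction energy of 21.7 kcal/mol in electronic energy between the separate, relaxed molecules of the two sides at ωB97M-V/def2-TZVP//B3LYP-D3(BJ)/def2-SVP in the gas phase for the 4-cyanophenyl member. Beside it goes a reaction energy of 21.9 kcal/mol in electronic energy between the separate, relaxed molecules of the two sides at ωB97M-V/def2-TZVP//B3LYP-D3(BJ)/def2-SVP in the gas phase for the 4-(trifluoromethyl)phenyl member. The next line holds a reaction energy of 21.1 kcal/mol in electronic energy between the separate, relaxed molecules of the two sides at ωB97M-V/def2-TZVP//B3LYP-D3(BJ)/def2-SVP in the gas phase for the 4-methoxyphenyl member. Under that stands a reaction energy of 23.8 kcal/mol in electronic energy between the separate, relaxed molecules of the two sides at ωB97M-V/def2-TZVP//B3LYP-D3(BJ)/def2-SVP in the gas phase for the tert-butyl member. Then we add a reaction energy of 22.2 kcal/mol in electronic energy between the separate, relaxed molecules of the two sides at ωB97M-V/def2-TZVP//B3LYP-D3(BJ)/def2-SVP in the gas phase for the pentafluorophenyl member.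

Now we go to the transition state itself and ask about the two bonds to silicon. The optimised structures have 1.89 Å for Si3-O1 and 2.05 Å for Si3-C5 at the transition state of the 4-cyanophenyl member and 1.88 Å for Si3-O1 and 2.05 Å for Si3-C5 at the transition state of the 4-(trifluoromethyl)phenyl member. The next pair of structures has 1.86 Å for Si3-O1 and 2.03 Å for Si3-C5 at the transition state of the 4-methoxyphenyl member and 1.86 Å for Si3-O1 and 2.07 Å for Si3-C5 at the transition state of the tert-butyl member. To these we add 1.88 Å for Si3-O1 and 2.05 Å for Si3-C5 at the transition state of the pentafluorophenyl member.

One convention for the next comparison: the bond orders are of Wiberg's kind, in the IAO basis, at B3LYP-D3(BJ)/def2-SVP. We take the bonds to silicon member by member. Si3-O1 has covered 58% of the way to its product bond order at the transition state of the 4-cyanophenyl member, and Si3-C5 has covered 44% of the way to its product bond order. On the next line of the board, Si3-O1 has covered 58% of the way to its product bond order at the transition state of the 4-(trifluoromethyl)phenyl member, and Si3-C5 has covered 44% of the way to its product bond order. We move to the methoxy ring: Si3-O1 has covered 59% of the way to its product bond order at the transition state of the 4-methoxyphenyl member, and Si3-C5 has covered 43% of the way to its product bond order. At the transition state of the 4-methoxyphenyl member, Si3-C5 is less advanced than Si3-O1. For the group without a ring, Si3-O1 has covered 62% of the way to its product bond order at the transition state of the tert-butyl member, and Si3-C5 has covered 48% of the way to its product bond order. With fluorine all round the ring, Si3-O1 has covered 59% of the way to its product bond order at the transition state of the pentafluorophenyl member, and Si3-C5 has covered 46% of the way to its product bond order. Stepping back from the board, we note that the transition state is central in all five members.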